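`CO[c:8]1[cH:1][cH:5]o[cH:6]1.FC[CH:2]=[O:7]`

Drawing of the fluoro case, with the methoxy group on C8 of the ring and the fluorine on the methylene carbon bonded to C2: `CO[c:8]1[cH:1][cH:5]o[cH:6]1.FC[CH:2]=[O:7]>>CO[C:8]1=[CH:1][C@@H:5]2O[C@H:6]1[C@H:2](CF)[O:7]2`. The ring partner is `CO[c:8]1[cH:1][cH:5]o[cH:6]1`. C8 is bonded to C6 and to C1, and C5 and C6 are the two carbons beside the ring oxygen. The aldehyde here is `[O:7]=[CH:2]CF`, and the methoxycarbonyloxy member has `COC(=O)OC[CH:2]=[O:7]` in its place. Two bonds form in each member, C6-C2 and C5-O7. C2-O7 drops to a single bond, and C8-C1 rises to a double bond. The path looked at is endo, with the reacting atoms in a ring of six atoms.

The one change is the group on that methylene carbon. C2 takes a new bond, the methylene carbon beside it forms none, and the group stands on the methylene carbon, one atom further off.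

From the structures, the forecaster reasoned that the methoxy group would push density into the ring and that the barrier would depend on how electrophilic the carbonyl group was. The forecaster expected fluorine to withdraw through the sigma bonds more strongly than the ester oxygen. The forecaster thought the ester chain would add some cost in the endo arrangement. The forecaster expected the fluoro member to have the lower barrier, and it guessed a figure for the gap between the two.

The setting, unless another is named: electronic energy, ωB97M-V/def2-TZVP//B3LYP-D3(BJ)/def2-SVP, the gas phase, with a barrier measured from the separated molecules. On the order of the two members, the blind forecast that the fluoro member would have the lower barrier does not hold: the barrier in electronic energy above the separated molecules at ωB97M-V/def2-TZVP//B3LYP-D3(BJ)/def2-SVP in the gas phase for the methoxycarbonyloxy member, 14.6 kcal/mol, is lower than that for the fluoro member, 15.9 kcal/mol. The blind forecast of 1.5 kcal/mol for the gap by which the fluoro member would lie below the other, both barriers taken in electronic energy above the separated molecules at ωB97M-V/def2-TZVP//B3LYP-D3(BJ)/def2-SVP in the gas phase, came out 2.8 kcal/mol too large. For the barriers themselves, the barrier in electronic energy above the separated molecules at ωB97M-V/def2-TZVP//B3LYP-D3(BJ)/def2-SVP in the gas phase of the methoxycarbonyloxy member lies 1.3 kcal/mol below that of the fluoro member.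

Now each transition state in turn. The bond orders are of Wiberg's kind, in the IAO basis and the charges are IAO charges, at B3LYP-D3(BJ)/def2-SVP. The group stands near C2, and the bond to ask about next is C6-C2, then C5-O7. At the transition state of the fluoro member, C6-C2 is further along than C5-O7, and C6-C2 is further along than C5-O7 at the transition state of the methoxycarbonyloxy member. The two members are about the same in the share of its change in bond order that C6-C2 has made, the share of its change in bond order that C5-O7 has made, the charge on C5 and the charge on C2, all at the transition state. On position along the path, the transition state is central in both members.

Two charges remain to compare. At the ring end of the new carbon-carbon bond, the charge on C6 at the transition state of the fluoro member, -0.01 e, is more negative than that at the transition state of the methoxycarbonyloxy member, 0.02 e. At the carbonyl oxygen, the charge on O7 at the transition state of the fluoro member, -0.52 e, is more positive than that at the transition state of the methoxycarbonyloxy member, -0.56 e.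

Then where the step ends: the reaction energy in electronic energy between the separate, relaxed molecules of the two sides at ωB97M-V/def2-TZVP//B3LYP-D3(BJ)/def2-SVP in the gas phase for the fluoro member, -6.9 kcal/mol, and that for the methoxycarbonyloxy member, -7.4 kcal/mol, are about the same.

For the barriers, one pair of numbers remains: the barrier in electronic energy above the separated molecules at B3LYP-D3(BJ)/def2-SVP in the gas phase for the fluoro member, 12.6 kcal/mol, is higher than that for the methoxycarbonyloxy member, 9.8 kcal/mol.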